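Which bonds have to be made in `CC(=O)c1ccc([C:9](=[O:4])[CH:1]=[C:6]=[O:5])cc1.[CH:2]#[CH:7]>>CC(=O)c1ccc(-[c:9]2[o:4][cH:2][cH:7][c:6](=[O:5])[cH:1]2)cc1`, and what is the barrier of this step?

The step drawn here, read from left to right, is a [4+2] cycloaddition of an alpha-oxoketene with an alkyne to a 4H-pyran-4-one.

Two bonds have to be made, O4-C2 and C6-C7, and no bond breaks as drawn. Four other bonds change in the drawing. O4-C9 drops to a single bond, C1-C6 drops to a single bond, and C9-C1 rises to a double bond, taking the new ring in its localised form. C2-C7 goes from a triple bond to a double bond.

The ketene molecule offers a chain of four reacting atoms: O4, C9, C1 and C6. C9 is a ketone carbon, bonded to O4 and to C1. C1 carries one hydrogen and is doubly bonded to C6, and C6 is the ketene carbon, doubly bonded to O5. C9 also bears a benzene ring, and this ring carries an acetyl group para to C9. The acetyl group takes no part in the bond changes. The other molecule is ethyne, with one hydrogen on each of C2 and C7 and no other substituent. O4 and C6 are the two ends of the chain, C2 and C7 are the two ends of the alkyne, and each end of one molecule meets one end of the other.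

The product holds a new six-membered ring of one oxygen and five carbons. In it O4 bears C2 as well as C9, C6 bears C7 and keeps O5 as a carbonyl oxygen, C2 and C7 each keep their hydrogen, and the acetyl-substituted benzene ring stays on C9.

Barriers from the separated molecules, in electronic energy, in the gas phase, on geometries optimised at B3LYP-D3(BJ)/def2-SVP. 19.3 kcal/mol at B3LYP/def2-SVP, 14.6 kcal/mol at B3LYP-D3(BJ)/def2-SVP: this step's barrier moves by -4.7 kcal/mol between the two. Its class, 127 steps computed alike, has a median of -6.0 kcal/mol for that change, with eight of ten from -6.9 kcal/mol to -5.2 kcal/mol: this step lies over the upper end of that span. What to allow for on a next step of this class computed alike: 0.9 kcal/mol around the barrier at B3LYP/def2-SVP with the class's median added, as in eight of ten or more of these steps. This step's own sum, 13.3 kcal/mol, misses its barrier at B3LYP-D3(BJ)/def2-SVP by 1.3 kcal/mol: more than the allowance; taken as it is, the barrier at B3LYP/def2-SVP misses that at B3LYP-D3(BJ)/def2-SVP by 4.7 kcal/mol; this step is one of the 127 steps counted. B3LYP-D3(BJ)/def2-SVP puts this step's barrier too low: on the same geometries ωB97M-V/def2-TZVP gives 22.5 kcal/mol.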